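I start with the drawing and nothing else. The step in front of me is `C[n:9]1[n:3][n:7][c:2](-c2ccncc2)[n:4]1>>C[N-:9][N+:4]#[C:2]c1ccncc1.[N:3]#[N:7]`. The drawn ring has five atoms, four nitrogens and one carbon. A methyl group sits on N9. A pyridine ring sits on C2. N4 stands between those two atoms and carries no group. N3 and N7 carry no group either, and this pair is what leaves the ring.

Now the bonds. C2-N7 breaks. N9-N3 breaks. On the right, N3-N7 is drawn as the triple bond of `N#N`. C2-N4 is drawn as the triple bond in `C[N-:9][N+:4]#[C:2]c1ccncc1`. That fragment keeps the methyl group on N9, with a formal negative charge there and a formal positive charge on N4. The pyridine ring stays on C2, and none of its bonds changes in the drawing.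

The step drawn here, read from left to right, is a loss of dinitrogen from a 2,5-disubstituted tetrazole to a nitrile imine.

The two ends of the arrow are clear to me. The saddle point between them is still open. How high does it stand above the reactant? How much does that number move when I change the method and keep the structures? What does a continuum around the molecule do to it? Where does the path end?

I fix the convention now: energies are given in electronic energy at ωB97M-V/def2-TZVP//B3LYP-D3(BJ)/def2-SVP in the gas phase, unless something else is named, and a barrier is counted from the minimum at the reactant end of the path. The calculation finds a barrier in electronic energy above the minimum at the reactant end of the path at ωB97M-V/def2-TZVP//B3LYP-D3(BJ)/def2-SVP in the gas phase that comes to 52.2 kcal/mol.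

That is one number for one saddle point. I put the methods next to each other. With the saddle point and the minima on both sides kept as optimised at B3LYP-D3(BJ)/def2-SVP, the barrier in electronic energy above the minimum at the reactant end of the path in the gas phase comes to 44.0 kcal/mol at B3LYP-D3(BJ)/def2-SVP, 50.9 kcal/mol at M06-2X/def2-TZVP, 50.5 kcal/mol at PBE0-D3(BJ)/def2-TZVP, 51.9 kcal/mol at ωB97X-D/6-311+G(d,p) and 52.2 kcal/mol at ωB97M-V/def2-TZVP.

I take the shifts one at a time, each against the method that made the geometries. First, in electronic energy in the gas phase, the change from B3LYP-D3(BJ)/def2-SVP to M06-2X/def2-TZVP//B3LYP-D3(BJ)/def2-SVP raises the barrier, counted from the minimum at the reactant end of the path, by 6.9 kcal/mol. Next, in electronic energy in the gas phase, the change from B3LYP-D3(BJ)/def2-SVP to PBE0-D3(BJ)/def2-TZVP//B3LYP-D3(BJ)/def2-SVP raises the barrier, counted from the minimum at the reactant end of the path, by 6.5 kcal/mol. Then, in electronic energy in the gas phase, the change from B3LYP-D3(BJ)/def2-SVP to ωB97X-D/6-311+G(d,p)//B3LYP-D3(BJ)/def2-SVP raises the barrier, counted from the minimum at the reactant end of the path, by 7.9 kcal/mol.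

The continuum media come last, two models for each of two solvents. I take one solvent at a time. Going from the gas phase to a conductor-like polarizable continuum model of toluene at B3LYP-D3(BJ)/def2-SVP, in electronic energy, raises the barrier, counted from the minimum at the reactant end of the path, by 1.9 kcal/mol, and going from the gas phase to the SMD (solvation model based on density) continuum model of toluene at B3LYP-D3(BJ)/def2-SVP, in electronic energy, raises the barrier, counted from the minimum at the reactant end of the path, by 2.9 kcal/mol. I move to the other solvent. Going from the gas phase to a conductor-like polarizable continuum model of acetonitrile at B3LYP-D3(BJ)/def2-SVP, in electronic energy, raises the barrier, counted from the minimum at the reactant end of the path, by 3.3 kcal/mol, and going from the gas phase to the SMD (solvation model based on density) continuum model of acetonitrile at B3LYP-D3(BJ)/def2-SVP, in electronic energy, raises the barrier, counted from the minimum at the reactant end of the path, by 4.5 kcal/mol.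

One question remains: where the step leads. The path has a reaction energy of 25.1 kcal/mol in electronic energy between the minima at the two ends of the path at B3LYP-D3(BJ)/def2-SVP in the gas phase. The calculation reports a reaction energy of 27.8 kcal/mol in electronic energy between the minima at the two ends of the path at ωB97M-V/def2-TZVP//B3LYP-D3(BJ)/def2-SVP in the gas phase.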